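Bonds to make and break, read from `CO[C@H:3]1[CH:7]=[C:5](C2CC2)[C:8]1=O>>CO/[CH:3]=[CH:7]/[C:5](C1CC1)=[C:8]=O`: C8-C3 breaks, C7-C3 rises to a double bond, C8-C5 rises to a double bond, and C5-C7 drops to a single bond.

The step drawn here, read from left to right, is an electrocyclic ring opening of a cyclobutenone to a vinylketene.

The starting material is a four-membered carbon ring holding a ketone and one ring double bond. C8 is the ketone carbon, with C3 and C5 as its neighbours in the ring. C3 carries a methoxy group and a hydrogen, and it is the one stereocentre drawn. C7 carries a hydrogen, and C5 carries a cyclopropyl group.

The four-membered ring is gone in the product. Its main chain runs from the methoxy oxygen through C3, C7 and C5 to C8. C3 and C7 each hold one hydrogen on the product side, and the stereocentre at C3 is gone from the drawing. C7-C3 is drawn E, with the methoxy group and C5 on opposite sides. C8 stands at the end of the chain, double-bonded to both C5 and its oxygen, and that pair of double bonds is the ketene unit. C5 has the cyclopropyl group and C7 as its two singly bonded partners.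

Electronic energies in the gas phase are used throughout; reaction energies are differences between the reactant and the product, each at its lowest located minimum; one set of geometries, optimised at B3LYP-D3(BJ)/def2-SVP, serves both levels. For this step the calculation gives a reaction energy of -4.8 kcal/mol at M06-2X/def2-TZVP and of -1.7 kcal/mol at ωB97M-V/def2-TZVP; the shift is +3.1 kcal/mol. In this class, with 919 steps counted, the median shift is +2.5 kcal/mol, with eight of ten between +2.0 kcal/mol and +3.1 kcal/mol; among those counted, this step lies at the upper end of that span. For a further step in this class, the estimate of the reaction energy at ωB97M-V/def2-TZVP is the value at M06-2X/def2-TZVP plus 2.5 kcal/mol, with a margin of 0.6 kcal/mol, that span's farthest reach from its median; the margin is on the shift between the two levels alone, not on how accurate either level is. On this step: -4.8 kcal/mol plus 2.5 kcal/mol gives -2.3 kcal/mol; the value computed at ωB97M-V/def2-TZVP is -1.7 kcal/mol; the difference, 0.6 kcal/mol, is inside the margin.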